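The structure to examine is `[CH2:3]1[C@H:8]([c:7]2cc(nc(N)c2C#N)-c2cccc(OC)c2O)[CH2:2][CH2:4][CH2:6][NH:1]1`. Behind energies and coordinates stands the neural network potential OrbMol v2. Begin at the methoxy group on the benzene ring. The neighbouring ring carbon carries a hydroxyl group, and the next carbon links to the pyridine ring. That link sits beside the pyridine nitrogen, whose other neighbour bears an amino group, and the following carbon bears a nitrile group. Next comes C7, which is bonded to C8 of a piperidine ring. That ring runs C8-C3-N1-C6-C4-C2 and closes back to C8, with the pyridine ring on C8 and H1 on N1. The step is a piperidine ring leaving its chair. Which chair does the ring start from, and what form does it reach? How does the geometry at N1 respond, and how does the total pucker of the ring behave? How tall is the barrier, and where does the final form lie against the start? The chair is the one in which C7 on C8 is equatorial and H1 on N1 is axial. The ring sets out as a chair and finishes as a boat-like form. The potential approximates ωB97M-V/def2-TZVPD. The angle sum at N1 is about 330° in the chair, 332° at the saddle and about 335° in the boat-like form. The total pucker of the ring moves from 0.55 Å through 0.54 Å at the transition state to 0.74 Å. Numbers mean gas-phase electronic energy, measured from the starting form. The ring crosses a 9.4 kcal/mol barrier to reach the saddle point. The path was traced from one initial conformer. Counted from the start, the final form is 5.8 kcal/mol higher. The boat-like form faces a barrier of 3.6 kcal/mol for the way back. The other chair lies beyond this step and was not calculated.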